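For the step `CC(=O)OCC[S:9]C.COC(=O)[CH2:8][Br:6]>>COC(=O)[CH2:8][S@+:9](C)CCOC(C)=O.[Br-:6]`, how high is the barrier, how long are S9-C8 and C8-Br6 at the transition state, and where on the path does that transition state stand?

The forecaster could see the structures, the bonds that change, the level and the medium. It could see no number of the calculation. The step drawn here, read from left to right, is a bimolecular alkylation of a sulfide by an alkyl halide to a sulfonium salt. Partner A is `C[S:9]CCOC(C)=O`, which bears S9, and partner B is `COC(=O)[CH2:8][Br:6]`, which bears Br6 and C8. In partner A, S9 carries a methyl group and a two-carbon chain that ends at an ester oxygen. In partner B, C8 is a methylene carbon between Br6 and the ester group. The left side is neutral, and the right side holds a sulfonium cation and a bromide anion. S9-C8 forms and C8-Br6 breaks.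

The forecaster pictured S9 attacking C8 from the back and displacing bromide. It reasoned that negative charge developing at the transition state would spread into the neighbouring ester carbonyl. That should lower the barrier relative to a plain alkyl bromide. The forecaster thought bromide a good leaving group and the primary carbon C8 open to attack. The forecaster judged the thioether sulfur well matched to the soft carbon C8. The forecaster judged its basicity moderate. The forecaster assumed that the remote ester of partner A would matter little. Bringing two molecules together should add an entropy penalty to the electronic barrier. The forecaster reasoned that a large sulfur atom would keep S9-C8 long at the transition state. C8-Br6 should be stretched beyond its normal length there. The forecaster expected bond making and bond breaking to be roughly balanced, and it concluded that the transition state would be central.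

Now the calculation. The path runs in one stage. The saddle point carries a single imaginary frequency of 398i cm-1 and has an angle S9-C8-Br6 of 173° at the transition state. Start with the bond that forms. On S9-C8 the calculation has an S9-C8 distance of 1.84 Å at the product end of the path and an S9-C8 distance of 2.43 Å at the transition state. The forecast of 2.50 Å for S9-C8 is 0.07 Å longer than the calculated value and counts as a hit. Next comes the bond that breaks. For C8-Br6 the optimised structures have a C8-Br6 distance of 1.98 Å at the reactant end of the path and a C8-Br6 distance of 2.49 Å at the transition state. On the breaking bond, the forecast of 2.42 Å for C8-Br6 is 0.07 Å shorter than the calculated value and counts as a hit.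

The frontier orbitals of the two partners come before any energy. The gap from the HOMO of partner B to the LUMO of partner A at B3LYP-D3(BJ)/ma-def2-SVP (with p functions on hydrogen), 7.7 eV, is larger than the gap from the HOMO of partner A to the LUMO of partner B at B3LYP-D3(BJ)/ma-def2-SVP (with p functions on hydrogen), 4.6 eV. The energies need their reference. Unless something else is named, an energy here is a free energy (low modes after Grimme, 1 atm) at B3LYP-D3(BJ)/ma-def2-SVP (with p functions on hydrogen) in a conductor-like polarizable continuum model of acetonitrile, and a barrier is counted from the separated molecules; the geometries were optimised in that medium too. What does reaching the saddle point cost the two partners? The 3.5 kcal/mol of electronic energy to distort partner A, the 23.9 kcal/mol of electronic energy to distort partner B and the electronic interaction energy of -19.0 kcal/mol between them add up to the barrier of 8.4 kcal/mol in electronic energy above the separated molecules at B3LYP-D3(BJ)/ma-def2-SVP (with p functions on hydrogen) in a conductor-like polarizable continuum model of acetonitrile. The electronic distortion energy of partner B at B3LYP-D3(BJ)/ma-def2-SVP (with p functions on hydrogen) in a conductor-like polarizable continuum model of acetonitrile, 23.9 kcal/mol, is larger than that of partner A, 3.5 kcal/mol. The next question is what the medium contributes. Going from the gas phase to a conductor-like polarizable continuum model of acetonitrile at B3LYP-D3(BJ)/ma-def2-SVP (with p functions on hydrogen), both on the geometries optimised in a conductor-like polarizable continuum model of acetonitrile, in electronic energy, lowers the barrier, counted from the separated molecules, by 8.3 kcal/mol. The balance of the step is a -0.4 kcal/mol reaction energy in free energy (low modes after Grimme, 1 atm) between the separate, relaxed molecules of the two sides at B3LYP-D3(BJ)/ma-def2-SVP (with p functions on hydrogen) in a conductor-like polarizable continuum model of acetonitrile.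

Now the free-energy barrier, evaluated on the same geometries with several methods. One value is a barrier of 32.4 kcal/mol in free energy (low modes after Grimme, 1 atm) above the separated molecules at ωB97X-D/def2-TZVP//B3LYP-D3(BJ)/ma-def2-SVP (with p functions on hydrogen) in a conductor-like polarizable continuum model of acetonitrile. A second is a barrier of 26.8 kcal/mol in free energy (low modes after Grimme, 1 atm) above the separated molecules at PBE0-D3(BJ)/def2-TZVP//B3LYP-D3(BJ)/ma-def2-SVP (with p functions on hydrogen) in a conductor-like polarizable continuum model of acetonitrile. A third is a barrier of 23.7 kcal/mol in free energy (low modes after Grimme, 1 atm) above the separated molecules at B3LYP-D3(BJ)/def2-TZVP//B3LYP-D3(BJ)/ma-def2-SVP (with p functions on hydrogen) in a conductor-like polarizable continuum model of acetonitrile. The barrier on which this answer rests is a barrier of 23.2 kcal/mol in free energy (low modes after Grimme, 1 atm) above the separated molecules at B3LYP-D3(BJ)/ma-def2-SVP (with p functions on hydrogen) in a conductor-like polarizable continuum model of acetonitrile. The blind forecast of 22.0 kcal/mol for the barrier in free energy (low modes after Grimme, 1 atm) above the separated molecules at B3LYP-D3(BJ)/ma-def2-SVP (with p functions on hydrogen) in a conductor-like polarizable continuum model of acetonitrile lies 1.2 kcal/mol under the calculated value and counts as a hit.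

The last question is how far the bonds have come at the saddle point. Bond orders are Wiberg bond orders in the IAO basis and charges are IAO charges. Charge comes first. At S9 the calculation sets a charge of 0.05 e on S9 at the reactant end of the path beside a charge of 0.33 e on S9 at the transition state. Br6 has a charge of -0.08 e on Br6 at the reactant end of the path and a charge of -0.56 e on Br6 at the transition state. The saddle point has a bond order of 0.41 for S9-C8 and a bond order of 0.45 for C8-Br6. S9-C8 has made 42% of its change in bond order, and C8-Br6 has made 54% of its change in bond order. On average the two forming and breaking bonds stand at 48% of their change in bond order. The blind forecast that the transition state would be central holds: the transition state is central.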